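`CCC(=O)[C:9]1=[CH:5][CH2:2][N:3]=[N:7][C@@H:4]1C>>CCC(=O)/[C:9]([CH:5]=[CH2:2])=[CH:4]\C.[N:3]#[N:7]`

`CCOC(=O)[C:9]1=[CH:5][CH2:2][N:3]=[N:7][C@H:4]1C>>CCOC(=O)/[C:9]([CH:5]=[CH2:2])=[CH:4]\C.[N:3]#[N:7]`

Read from left to right, both reactions drawn here are of one class: each is a retro-Diels-Alder loss of dinitrogen from a 3,6-dihydropyridazine to a diene.

The propanoyl member and the ethoxycarbonyl member start from the same six-membered ring, and the reacting atoms carry the same labels in both. Going round the ring, the atoms are C9, C5, C2, N3, N7 and C4. C9 and C5 share the carbon-carbon double bond, N3 and N7 share the nitrogen-nitrogen double bond, C2 is a methylene, and C4 carries a hydrogen and a methyl group. Two bonds break, C2-N3 and C4-N7, and no bond forms between atoms that were apart. The other ring bonds change their order as drawn: C2-C5 rises to a double bond, C9-C4 rises to a double bond, C5-C9 drops to a single bond, and N7-N3 rises to a triple bond. The one change between the two lies on C9. The propanoyl member has a propanoyl group there, which makes it a ketone; the ethoxycarbonyl member has an ethoxycarbonyl group, which makes it an ester. C9 neither gains nor loses a bond to another atom; it stands right next to C4, an atom that loses one. Out come dinitrogen from N3 and N7 and an open-chain diene, with the changed group still on C9, the methyl group on C4, and C2 as the terminal methylene.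

No lower barrier is named where the two lie within 1.0 kcal/mol; one set of geometries, from B3LYP-D3(BJ)/def2-SVP, serves both kinds of energy, and the harmonic frequencies come from there too; the numbers compared are barriers at B3LYP-D3(BJ)/def2-SVP in the gas phase; both members' barriers are counted from the reactant at its lowest located minimum; for the free energies every molecule counts as an ideal gas at 1 atm and 298.15 K.

The propanoyl member comes to a barrier of 11.6 kcal/mol in electronic energy, the ethoxycarbonyl member to one of 9.5 kcal/mol; between the two lies a gap of 2.1 kcal/mol, the ethoxycarbonyl member being the lower.

In free energy the calculation gives 9.8 kcal/mol for the propanoyl member and 7.6 kcal/mol for the ethoxycarbonyl member; the ethoxycarbonyl member's is the lower by 2.2 kcal/mol.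

The propanoyl member's barrier moves by -1.8 kcal/mol from electronic energy to free energy, the ethoxycarbonyl member's by -1.9 kcal/mol: the gap (the ethoxycarbonyl member's barrier less the propanoyl member's) goes from -2.1 kcal/mol to -2.2 kcal/mol and so moves by 0.1 kcal/mol.

Across 315 counted pairs of 253 reactions in this class, a single barrier moves by a median of 1.8 kcal/mol, the gap of a pair by a median of 0.4 kcal/mol, signs left aside; eight of ten gaps stay within 0.7 kcal/mol; of the 144 pairs whose gap is called in electronic energy, the order in free energy is the same in 120, the reverse in none and too close to call in 24; this pair is among those counted.

As for a further pair of this class, take the gap in electronic energy as the estimate of the gap in free energy, usually to within 0.7 kcal/mol; a single barrier is another matter: its median move, 1.8 kcal/mol, is at least twice the gap's, 0.4 kcal/mol; these numbers are on the change of the kind of energy alone, not on how true the harmonic treatment is.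

For this pair the gap's move is 0.1 kcal/mol: within the 0.7 kcal/mol that covers eight cases of ten; the ethoxycarbonyl member has the lower barrier in electronic energy and in free energy alike: the order holds.

How often such an estimate holds was counted on some computed cases of the class; for further cases it may hold less often.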